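`O=C(c1cccc([C:4]#[N+:7][S-:6])c1)C(F)(F)F.C[CH:9]=[CH2:1]`

The question: how high is the barrier of the step below, and how does its value depend on the kind of energy quoted?

C4 carries an aryl ring with a trifluoroacetyl group in the meta position, and C4 is bonded to N7, which is bonded to S6. N7 bears the formal positive charge and S6 the formal negative charge. On the other partner, C9 carries a methyl group and C1 is a bare methylene end. The step as drawn is `O=C(c1cccc([C:4]#[N+:7][S-:6])c1)C(F)(F)F.C[CH:9]=[CH2:1]>>C[C@H:9]1[S:6][N:7]=[C:4](c2cccc(C(=O)C(F)(F)F)c2)[CH2:1]1`.

The step drawn here, read from left to right, is a 1,3-dipolar cycloaddition of a nitrile sulfide to an alkene.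

In the drawing, C4-C1 and S6-C9 form, and C1-C9 drops to a single bond. In the product, the methyl group stays on C9, the aryl ring stays on C4, and N7 is doubly bonded to C4.

The forecaster reasoned that the dipole was high in energy and weakly bound, so the barrier should be low. The forecaster argued that the trifluoroacetyl group would lower the empty frontier orbital of the dipole and ease the addition. The forecaster thought that the methyl group would raise the filled orbital of the alkene and pull in the same direction. It reasoned that two strong new bonds would replace the pi bond of the alkene and the weak sulfur-nitrogen bonding of the dipole, so the reaction should be strongly downhill, though it was mistaken about the dipole, which keeps its sulfur-nitrogen bond and loses a carbon-nitrogen pi bond.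

For the energies that now enter, the level is ωB97M-V/def2-TZVP//B3LYP-D3(BJ)/def2-SVP in the gas phase and the energies are given in electronic energy, unless something else is named; a barrier is counted from the separated molecules. The calculation finds a barrier in electronic energy above the separated molecules at ωB97M-V/def2-TZVP//B3LYP-D3(BJ)/def2-SVP in the gas phase that comes to 8.3 kcal/mol. The blind forecast of 9.0 kcal/mol for the barrier in electronic energy above the separated molecules at ωB97M-V/def2-TZVP//B3LYP-D3(BJ)/def2-SVP in the gas phase lies 0.7 kcal/mol over the calculated value and counts as a hit.

That value belongs to one saddle point, and each further kind of energy quotes the same point in its own way. Next comes a barrier in electronic energy with zero-point energy above the separated molecules at ωB97M-V/def2-TZVP//B3LYP-D3(BJ)/def2-SVP in the gas phase that comes to 9.3 kcal/mol. The calculation then has a barrier in enthalpy above the separated molecules at ωB97M-V/def2-TZVP//B3LYP-D3(BJ)/def2-SVP in the gas phase that comes to 8.9 kcal/mol.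

The free energy of activation is the free-energy difference between the saddle point and the separated molecules, the quantity that enters a rate constant. The same saddle point then shows a barrier in free energy (harmonic, 1 atm) above the separated molecules at ωB97M-V/def2-TZVP//B3LYP-D3(BJ)/def2-SVP in the gas phase that comes to 21.5 kcal/mol. Another treatment of the low modes leads to a barrier in free energy (low modes after Grimme, 1 atm) above the separated molecules at ωB97M-V/def2-TZVP//B3LYP-D3(BJ)/def2-SVP in the gas phase that comes to 22.2 kcal/mol. A change of standard state brings a barrier in free energy (harmonic, 1 M) above the separated molecules at ωB97M-V/def2-TZVP//B3LYP-D3(BJ)/def2-SVP in the gas phase that comes to 19.6 kcal/mol. With both treatments changed, the value is a barrier in free energy (low modes after Grimme, 1 M) above the separated molecules at ωB97M-V/def2-TZVP//B3LYP-D3(BJ)/def2-SVP in the gas phase that comes to 20.3 kcal/mol.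

Now to where the step leads. The step ends in a -49.5 kcal/mol reaction energy in electronic energy between the minima at the two ends of the path at ωB97M-V/def2-TZVP//B3LYP-D3(BJ)/def2-SVP in the gas phase. The path also has a -39.5 kcal/mol reaction energy in electronic energy between the minima at the two ends of the path at B3LYP-D3(BJ)/def2-SVP in the gas phase. Beside these stands a -55.3 kcal/mol reaction energy in electronic energy between the separate, relaxed molecules of the two sides at ωB97M-V/def2-TZVP//B3LYP-D3(BJ)/def2-SVP in the gas phase. As to the overall energy change, the blind forecast of -48.0 kcal/mol for the reaction energy in electronic energy between the separate, relaxed molecules of the two sides at ωB97M-V/def2-TZVP//B3LYP-D3(BJ)/def2-SVP in the gas phase lies 7.3 kcal/mol over the calculated value.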